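Start with the two partners still apart, every bond as drawn. One is `N#C[C:3]#[N+:8][O-:2]`: C3 carries a cyano group, is triply bonded to the positively charged N8, and N8 holds the negatively charged O2. The other is `C/[CH:6]=[CH:4]\Cl`, an alkene with a methyl group on C6 and a chlorine on C4, both on the same side of the double bond. The product is `C[C@@H:6]1[C:3](C#N)=[N:8][O:2][C@@H:4]1Cl`, a five-membered ring in which C3, N8, O2, C4 and C6 are all ring members.

Reading the two drawings against each other gives the list of changes. C3-C6 forms, and O2-C4 forms. C3-N8 drops to a double bond. C6-C4 drops to a single bond. The methyl group and the chlorine stay on their own carbons, and the cyano group stays on C3. In the transition state the reacting atoms form a ring of five atoms.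

That leaves three things open. How high is the climb? Where on the way from reactants to product does the top lie? And do the two new bonds close as a pair, or one after the other?

Two conventions come before any figure. On bonding, bond orders are Wiberg bond orders in the IAO basis and charges are IAO charges. On energies, unless something else is named, an energy here is an electronic energy at B3LYP-D3(BJ)/def2-SVP in the gas phase, and a barrier is counted from the complex of the two partners.

Now walk the path from the reactant end. The things to watch are the two gaps, carbon to carbon and oxygen to carbon, and the energy that goes with them. Close to the start, at 1% of the stretch of the path in which the bonds change the electronic energy at B3LYP-D3(BJ)/def2-SVP in the gas phase is 10.4 kcal/mol above the complex of the two partners, with C3-C6 at 2.54 Å (bond order 0.06), O2-C4 at 2.65 Å (0.04).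

Next, look for the top of the hill and check the same two gaps there. In the calculation the transition state lies at 27% of the stretch of the path in which the bonds change. Right there, at 27% of the stretch of the path in which the bonds change the electronic energy at B3LYP-D3(BJ)/def2-SVP in the gas phase is 16.4 kcal/mol above the complex of the two partners, with C3-C6 at 2.19 Å (bond order 0.30), O2-C4 at 2.43 Å (0.19).

For the height of the climb, the path's own level yields a barrier in electronic energy above the complex of the two partners at B3LYP-D3(BJ)/def2-SVP in the gas phase that comes to 16.4 kcal/mol. Re-evaluating the energy on the same geometries returns a barrier in electronic energy above the complex of the two partners at ωB97M-V/def2-TZVP//B3LYP-D3(BJ)/def2-SVP in the gas phase that comes to 18.6 kcal/mol.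

The last question is the sequence of the two ring-closing bonds, and for that the whole stretch has to be followed, past the top and on toward the ring. A useful marker for each bond is the place where it has gone halfway from open to closed. For the carbon-carbon link, C3-C6 is half changed at 38% of the stretch of the path in which the bonds change. For the oxygen-carbon link, O2-C4 is half changed at 57% of that stretch. As for the shape of the whole event, along the path the bonds change in one stage. On the sequence itself, along the path C3-C6 changes before O2-C4.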